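A: Look at the drawing: `O=[N+]([O-])c1cccc([C:2]2=[CH:6][C:3](=O)[CH2:1]2)c1>>O=[N+]([O-])c1cccc([C:2]([CH:6]=[C:3]=O)=[CH2:1])c1`. On the left, the ring has four atoms. C1 is a methylene carbon, C3 is the carbonyl carbon, C6 bears one hydrogen, and C2 carries the aryl ring, whose nitro group stands meta to C2. C1 links C2 to C3.

B: And on the right?

A: The ring is gone. C3 has C6 and the oxygen as its neighbours, and C1 is a methylene end on C2. C3-C1 breaks. C3-C6 rises to a double bond, C2-C1 rises to a double bond, and C6-C2 drops to a single bond.

B: What do we call that?

A: As drawn, from left to right, this step is an electrocyclic ring opening of a cyclobutenone to a vinylketene.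

B: How high is the saddle point, and from where is that height counted? Does the number stay put when the level changes?

A: For what comes next, the level here is ωB97M-V/def2-TZVP//B3LYP-D3(BJ)/def2-SVP in the gas phase and the kind of energy electronic energy, save where another is named; a barrier is measured from the reactant at its lowest located minimum. The calculation finds a 27.6 kcal/mol barrier above the reactant at its lowest located minimum, in electronic energy at ωB97M-V/def2-TZVP//B3LYP-D3(BJ)/def2-SVP in the gas phase.

B: A single molecule opens here, with no partners to separate. Does the minimum at the reactant end of the path give a starting point of its own?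

A: Counted from that point, the step has a 27.6 kcal/mol barrier above the minimum at the reactant end of the path, in electronic energy at ωB97M-V/def2-TZVP//B3LYP-D3(BJ)/def2-SVP in the gas phase.

B: What do other levels make of the same geometries?

A: Level after level on the same structures (the saddle point and the minima on both sides, from B3LYP-D3(BJ)/def2-SVP), the barrier in electronic energy above the reactant at its lowest located minimum in the gas phase reads 25.1 kcal/mol at B3LYP-D3(BJ)/def2-SVP, 23.8 kcal/mol at B3LYP-D3(BJ)/def2-TZVP, 27.2 kcal/mol at M06-2X/6-311+G(d,p), 28.9 kcal/mol at ωB97X-D/6-311+G(d,p) and 27.6 kcal/mol at ωB97M-V/def2-TZVP.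

B: And each shift against the level of the geometry itself?

A: Take the basis set alone: going from B3LYP-D3(BJ)/def2-SVP to B3LYP-D3(BJ)/def2-TZVP//B3LYP-D3(BJ)/def2-SVP, in electronic energy in the gas phase, lowers the barrier, counted from the reactant at its lowest located minimum, by 1.3 kcal/mol. Among the other functionals, going from B3LYP-D3(BJ)/def2-SVP to M06-2X/6-311+G(d,p)//B3LYP-D3(BJ)/def2-SVP, in electronic energy in the gas phase, raises the barrier, counted from the reactant at its lowest located minimum, by 2.1 kcal/mol. Next, going from B3LYP-D3(BJ)/def2-SVP to ωB97X-D/6-311+G(d,p)//B3LYP-D3(BJ)/def2-SVP, in electronic energy in the gas phase, raises the barrier, counted from the reactant at its lowest located minimum, by 3.8 kcal/mol.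

B: What happens once a continuum surrounds the molecule?

A: Two models and two solvents are on hand. For one solvent, at B3LYP-D3(BJ)/def2-SVP, in electronic energy, a conductor-like polarizable continuum model of toluene in place of the gas phase raises the barrier, counted from the reactant at its lowest located minimum, by 1.1 kcal/mol, and at B3LYP-D3(BJ)/def2-SVP, in electronic energy, the SMD (solvation model based on density) continuum model of toluene in place of the gas phase raises the barrier, counted from the reactant at its lowest located minimum, by 2.0 kcal/mol. For the other, at B3LYP-D3(BJ)/def2-SVP, in electronic energy, a conductor-like polarizable continuum model of acetonitrile in place of the gas phase raises the barrier, counted from the reactant at its lowest located minimum, by 2.1 kcal/mol, and at B3LYP-D3(BJ)/def2-SVP, in electronic energy, the SMD (solvation model based on density) continuum model of acetonitrile in place of the gas phase raises the barrier, counted from the reactant at its lowest located minimum, by 2.8 kcal/mol.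

B: Where does the step lead, then?

A: The open chain ends the path. The step has a reaction energy between the minima at the two ends of the path, in electronic energy at B3LYP-D3(BJ)/def2-SVP in the gas phase that comes to 0.5 kcal/mol. The calculation also finds a reaction energy between the minima at the two ends of the path, in electronic energy at ωB97M-V/def2-TZVP//B3LYP-D3(BJ)/def2-SVP in the gas phase that comes to 1.3 kcal/mol.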